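`N[O:1][C:3](O)(O)[NH:8][CH3:9]`

C9-O1 has to form, while C9-N8 and C3-O1 have to break, in this reaction: `N[O:1][C:3](O)(O)[NH:8][CH3:9]>>O[C:3](O)=[NH:8].N[O:1][CH3:9]`. A class here gathers steps in which the same bonds change; in this step a carbon-oxygen bond forms, a carbon-nitrogen bond breaks, a carbon-oxygen bond breaks and a carbon-nitrogen single bond becomes a double bond; its fellow members are steps that start from one molecule, from two public data sets, recomputed here. The class takes in which changing bonds share an atom and leaves out all else in a structure; in size the members go up to 10 non-hydrogen atoms.

Read like any substrate, the starting material is one open-chain molecule built round C3. That carbon carries four single bonds to heteroatoms: two hydroxyl groups, the oxygen O1 and the nitrogen N8. O1 has an amino group as its second neighbour. N8 bears one hydrogen and the methyl carbon C9, which carries three hydrogens. The methyl group is what changes partners, from N8 to O1. On the other side of the picture, at the carbon that gives up O1, C3-N8 rises to a double bond. At the saddle point the reacting atoms C3, O1, C9 and N8 form a ring of four atoms. Two molecules come out of the step. One is `[NH:8]=[C:3](O)O`, whose new feature is the double bond from C3 to N8, with N8 now bearing a hydrogen alone. The other is methoxyamine, `[CH3:9][O:1]N`, where O1 now bears the methyl group.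

The two barriers told here count from the minimum at the reactant end of the path; in this class one molecule passes through the saddle point; all at B3LYP-D3(BJ)/def2-SVP in the gas phase, the geometries and harmonic frequencies too. The energy that vibrations keep at absolute zero, the zero-point energy, differs between starting point and saddle point: that difference is added to the electronic barrier. With zero-point energy the barrier of this step reads 80.3 kcal/mol, in electronic energy 83.6 kcal/mol: they differ by the correction, -3.3 kcal/mol. 134 steps of the class are counted: their median correction is -3.2 kcal/mol, and four of five run from -4.0 kcal/mol to -2.3 kcal/mol; this step's correction lies inside that range. For a further step of the class: its electronic barrier less 3.2 kcal/mol, margin 0.9 kcal/mol: enough in at least four of five counted steps. Tried on this step: 83.6 kcal/mol with 3.2 kcal/mol taken off comes to 80.4 kcal/mol; the calculation gives 80.3 kcal/mol: 0.1 kcal/mol off, inside the margin.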